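The reactant `N#Cc1n[cH:9][cH:2][nH:1]1` is a five-membered ring with two nitrogen atoms. C9 carries the hydrogen H9 and is bonded on one side to the ring nitrogen that bears no hydrogen and on the other side to C2. C2 carries a hydrogen of its own and is bonded to N1, the ring nitrogen with a hydrogen. A cyano group sits on the ring carbon between the two nitrogen atoms. In the product `[N-]=C=C1[N+]#[C:9][CH2:2][NH:1]1` the former H9 stands on C2, which is now a methylene carbon. C9 bears no hydrogen there and is drawn with a triple bond to a positively charged ring nitrogen. The former cyano group is drawn as a cumulated unit that ends in a negatively charged nitrogen. The connectivity changes in two places only: C2-H9 forms and C9-H9 breaks. H9, C9 and C2 make up a ring of three atoms at the transition state.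

The forecaster reasoned that the whole cost of the step would lie in electronic reorganization. It reasoned that the product gives up the cyclic conjugation of the ring and places an unusual charged unit inside a five-membered ring, so that the step should be strongly uphill. The forecaster pictured a bridged arrangement with H9 poorly bonded to both carbons, which it expected to be costly in itself. The forecaster concluded that the barrier should be very high and that the transition state should lie close to the product. The forecaster argued that C9-H9 would have to give way for the hydrogen to bridge, and that C2-H9 would be completed only as the ring relaxes. A single hop of one hydrogen was expected to leave no room for an intermediate.

Two conventions are needed to follow the path. For the energies, unless something else is named, an energy here is an electronic energy at B3LYP-D3(BJ)/def2-SVP in the gas phase, and a barrier is counted from the minimum at the reactant end of the path. For the bonds, by bond order is meant the Wiberg bond order in the IAO basis.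

What matters on the reactant side of the path is how H9 stands between its two carbon partners. The calculation finds that 29% into the stretch of the path in which the bonds change, the electronic energy at B3LYP-D3(BJ)/def2-SVP in the gas phase stands at 77.6 kcal/mol above the minimum at the reactant end of the path; C2-H9 is 1.46 Å long (bond order 0.22), C9-H9 is 1.23 Å long (0.69).

Where does the summit lie? According to the calculation, the transition state lies at 54% of the stretch of the path in which the bonds change, and C9-H9 and C2-H9 are about equally far along at the transition state. On the position, the blind forecast that the transition state would be late holds: judged by how far the bond changes have come, the transition state is late.

The height of the summit comes next. The calculation gives a barrier of 87.2 kcal/mol in electronic energy above the minimum at the reactant end of the path at B3LYP-D3(BJ)/def2-SVP in the gas phase. With the second functional on the same geometry it gives a barrier of 82.3 kcal/mol in electronic energy above the minimum at the reactant end of the path at ωB97M-V/def2-TZVP//B3LYP-D3(BJ)/def2-SVP in the gas phase. On the height, the blind forecast of 82.0 kcal/mol for the barrier in electronic energy above the minimum at the reactant end of the path at B3LYP-D3(BJ)/def2-SVP in the gas phase came out 5.2 kcal/mol too low.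

Beyond the summit the same two distances to H9 are the thing to watch, along with the energy that remains. On this side, 77% into the stretch of the path in which the bonds change, the electronic energy at B3LYP-D3(BJ)/def2-SVP in the gas phase stands at 84.2 kcal/mol above the minimum at the reactant end of the path; C2-H9 is 1.15 Å long (bond order 0.76), C9-H9 is 1.68 Å long (0.14).

Do the two bonds to H9 change one by one? The calculation places their midpoints as follows: C9-H9 is half changed at 43% of the stretch of the path in which the bonds change, and C2-H9 is half changed at 46% of that stretch. On the sequence, the blind forecast that C9-H9 would change before C2-H9 along the path stays open: the calculation does not settle it.

On the shape of the profile between the two minima, the forecast that the path would run in one stage holds: the path runs in one stage.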